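I start at the reactant end of the path and write the step down: `Cc1cc(C)c[n:2]c1.C[C:1]1(C(F)(F)F)[O:7][O:4]1>>Cc1cc(C)c[n+:2]([O-:7])c1.C[C:1](C(F)(F)F)=[O:4]`. The step drawn here, read from left to right, is an oxidation of a pyridine at nitrogen to its N-oxide by a dioxirane.

I read the left side. One partner is `Cc1cc(C)c[n:2]c1`. Its six-membered ring holds one nitrogen, N2, and two methyl groups stand on ring carbons. N2 carries no oxygen here. The other partner is `C[C:1]1(C(F)(F)F)[O:7][O:4]1`. Its three-membered ring holds C1, O7 and O4. C1 also bears a methyl group and a trifluoromethyl group. O7 and O4 are bonded to each other, and each is bonded to C1.

Now the right side. O7 is bonded to N2, so N2-O7 forms. O7 is bonded to neither O4 nor C1 there, so O7-O4 breaks and O7-C1 breaks. O4 stays on C1, and O4-C1 rises to a double bond. N2 is drawn with a formal plus charge and O7 with a formal minus charge. The ring of three atoms is gone. One oxygen moves across, and the other stays with its carbon. I commit to that bookkeeping: one bond forms, two bonds break.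

I need two yardsticks before I follow the path. By bond order is meant the Wiberg bond order in the IAO basis. The setting, unless another is named: electronic energy, B3LYP-D3(BJ)/def2-SVP, the gas phase, with a barrier measured from the complex of the two partners.

I take three bonds to watch: N2-O7, O7-O4 and O7-C1. 3% of the way along the stretch of the path in which the bonds change, the electronic energy at B3LYP-D3(BJ)/def2-SVP in the gas phase lies 3.2 kcal/mol above the complex of the two partners; N2-O7 measures 2.25 Å (bond order 0.10), O7-O4 measures 1.57 Å (0.86), O7-C1 measures 1.37 Å (0.95).

Now the top of the path. Where does the transition state lie? 42% of the stretch of the path in which the bonds change lies before the transition state. At the transition state the three forming and breaking bonds stand, on average, at 33% of their change in bond order; under 40% counts as early and over 60% as late, so it is early; the per cent of the stretch measures something else, the place on the way. How high does the path climb there? The climb comes out as a barrier that comes to 7.3 kcal/mol above the complex of the two partners, in electronic energy at B3LYP-D3(BJ)/def2-SVP in the gas phase. Beside it stands a barrier that comes to 16.5 kcal/mol above the complex of the two partners, in electronic energy at ωB97M-V/def2-TZVP//B3LYP-D3(BJ)/def2-SVP in the gas phase.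

I take the two bonds that O7 gives up. Do O7-O4 and O7-C1 change together or one after the other? Along the path O7-C1 lags behind O7-O4. I want the place of each on the stretch. O7-O4 is half changed at 41% of the stretch of the path in which the bonds change, and O7-C1 is half changed at 69% of that stretch. N2-O7 is the new bond. N2-O7 is half changed at 52% of that stretch. The path has a single stage.

I look at N2-O7, O7-O4 and O7-C1 once more. 99% of the way along the stretch of the path in which the bonds change, the electronic energy at B3LYP-D3(BJ)/def2-SVP in the gas phase lies 28.4 kcal/mol below the complex of the two partners; N2-O7 measures 1.28 Å (bond order 1.20), O7-O4 measures 2.47 Å (0.06), O7-C1 measures 2.03 Å (0.16). The point at 99% of that stretch is not the path's end: its energy stands 12.0 kcal/mol above the minimum at the product end of the path. The calculation has a -40.4 kcal/mol reaction energy between the minima at the two ends of the path, in electronic energy at B3LYP-D3(BJ)/def2-SVP in the gas phase.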